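`CC[C:1]1=[CH:9][CH:8]=[CH:2]C1.c1coc(C[CH:4]=[O:7])n1`

The ring in which the bonds change holds six atoms at the saddle point: C1, C9, C8, C2, C4 and O7 of the reaction `CC[C:1]1=[CH:9][CH:8]=[CH:2]C1.c1coc(C[CH:4]=[O:7])n1>>CC[C@@:1]12C[C@@H:2]([CH:8]=[CH:9]1)[C@H:4](Cc1ncco1)[O:7]2`. As drawn, from left to right, this step is a hetero-Diels-Alder reaction of a diene with a heterodienophile. The transition state is exo.

What can a sceptic take from the drawing alone? The first molecule is a five-membered carbon ring with an ethyl group on C1 and double bonds at C1-C9 and C2-C8. The second is an aldehyde, with C4 double-bonded to O7, and its methylene group carries an oxazole ring. C2-C4 forms and C1-O7 forms, so two new bonds join the molecules. C8-C9 rises to a double bond. C2-C8 drops to a single bond, C9-C1 drops to a single bond, and C4-O7 drops to a single bond.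

The drawing names bonds and gives no energy. How high is the barrier, how far does that number differ from level to level, and what separates the two sides? The saddle point and the minima on both sides were optimised at B3LYP-D3(BJ)/def2-SVP, and every other level is a single point on those geometries. Here the level is B3LYP-D3(BJ)/def2-SVP in the gas phase, energies are told in electronic energy and a barrier is measured from the separated molecules, save where something else is named.

The first thing to establish is the number at the geometry's own level, and the calculation finds a barrier that comes to 12.3 kcal/mol in electronic energy above the separated molecules at B3LYP-D3(BJ)/def2-SVP in the gas phase. What do the single points say, taken one functional after another? The first of them yields a barrier that comes to 18.9 kcal/mol in electronic energy above the separated molecules at B3LYP/6-31G(d)//B3LYP-D3(BJ)/def2-SVP in the gas phase. Beside it stands a barrier that comes to 20.4 kcal/mol in electronic energy above the separated molecules at B3LYP/def2-SVP//B3LYP-D3(BJ)/def2-SVP in the gas phase. The next functional brings a barrier that comes to 13.8 kcal/mol in electronic energy above the separated molecules at M06-2X/6-31G(d)//B3LYP-D3(BJ)/def2-SVP in the gas phase. Its other basis set brings a barrier that comes to 15.8 kcal/mol in electronic energy above the separated molecules at M06-2X/6-311+G(d,p)//B3LYP-D3(BJ)/def2-SVP in the gas phase. The remaining single point yields a barrier that comes to 15.0 kcal/mol in electronic energy above the separated molecules at ωB97X-D/def2-SVP//B3LYP-D3(BJ)/def2-SVP in the gas phase.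

Now the two sides of the reaction, in the same sequence. The geometry's own level comes with a reaction energy of -13.4 kcal/mol in electronic energy between the separate, relaxed molecules of the two sides at B3LYP-D3(BJ)/def2-SVP in the gas phase. The first single point has a reaction energy of -6.4 kcal/mol in electronic energy between the separate, relaxed molecules of the two sides at B3LYP/6-31G(d)//B3LYP-D3(BJ)/def2-SVP in the gas phase. Beside it stands a reaction energy of -5.4 kcal/mol in electronic energy between the separate, relaxed molecules of the two sides at B3LYP/def2-SVP//B3LYP-D3(BJ)/def2-SVP in the gas phase. Next comes a reaction energy of -20.3 kcal/mol in electronic energy between the separate, relaxed molecules of the two sides at M06-2X/6-31G(d)//B3LYP-D3(BJ)/def2-SVP in the gas phase. After that comes a reaction energy of -16.0 kcal/mol in electronic energy between the separate, relaxed molecules of the two sides at M06-2X/6-311+G(d,p)//B3LYP-D3(BJ)/def2-SVP in the gas phase. The sequence closes with a reaction energy of -18.2 kcal/mol in electronic energy between the separate, relaxed molecules of the two sides at ωB97X-D/def2-SVP//B3LYP-D3(BJ)/def2-SVP in the gas phase.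

A careful reader still has to ask for the size of each shift against the geometry's own level. In electronic energy in the gas phase, the change from B3LYP-D3(BJ)/def2-SVP to B3LYP/6-31G(d)//B3LYP-D3(BJ)/def2-SVP raises the barrier, counted from the separated molecules, by 6.6 kcal/mol. And what does the dispersion term contribute to the barrier? At B3LYP-D3(BJ)/def2-SVP, in electronic energy, the D3(BJ) dispersion term lowers the barrier, counted from the separated molecules, by 8.1 kcal/mol. On to the next functional: in electronic energy in the gas phase, the change from B3LYP-D3(BJ)/def2-SVP to M06-2X/6-31G(d)//B3LYP-D3(BJ)/def2-SVP raises the barrier, counted from the separated molecules, by 1.5 kcal/mol. With its other basis set, in electronic energy in the gas phase, the change from B3LYP-D3(BJ)/def2-SVP to M06-2X/6-311+G(d,p)//B3LYP-D3(BJ)/def2-SVP raises the barrier, counted from the separated molecules, by 3.5 kcal/mol. One level remains: in electronic energy in the gas phase, the change from B3LYP-D3(BJ)/def2-SVP to ωB97X-D/def2-SVP//B3LYP-D3(BJ)/def2-SVP raises the barrier, counted from the separated molecules, by 2.7 kcal/mol.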